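Which groups sit on the reacting atoms of `COC(=O)CC[CH:7]=[O+:5][BH-:6](C)C>>COC(=O)CC[CH2:7][O:5][B:6](C)C`? Boron B6 carries two methyl groups, the hydrogen H6 and the oxygen O5, and C7 carries one hydrogen and a chain of two methylene groups that ends in a methyl ester. The step drawn here, read from left to right, is a hydride shift from boron to carbon in the Lewis adduct of a borane and a carbonyl compound.

What is the molecule on the left? It has a formal positive charge on O5 and a formal negative charge on B6, and C7 is doubly bonded to O5. The adduct joins dimethylborane through O5 to an aldehyde, which holds the ester group at the other end of its chain.

Which bonds change, and between which atoms? H6 leaves B6 for C7: H6-C7 forms, B6-H6 breaks, and C7-O5 drops to a single bond.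

What stands on the right? The product is a neutral molecule with no formal charge on any atom. C7 carries two hydrogens, and O5 links C7 to B6, which has three substituents: O5 and the two methyl groups.

Every barrier here is an electronic energy at B3LYP-D3(BJ)/def2-SVP; barriers are heights above the reactant at its lowest located minimum; a solvent model enters by single points alone, on the geometries optimised in the gas phase.

This step's barrier is 12.7 kcal/mol in the gas phase and 14.1 kcal/mol in a conductor-like polarizable continuum model of toluene, a shift of +1.4 kcal/mol with the change of medium.

Looking at all 257 counted steps of this class, a median shift of +1.5 kcal/mol is found, and a span of +1.1 kcal/mol to +1.9 kcal/mol for eight of ten; this step belongs to those counted and lies within that span.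

Turning to a further step of this class, its barrier in the gas phase plus 1.5 kcal/mol stands for the one in the conductor-like model of toluene, in most cases within 0.4 kcal/mol (so far does the span reach from its median); no error of a continuum model is in that margin, only the spread of the shift.

With this step's own numbers the rule reads 12.7 kcal/mol plus 1.5 kcal/mol, or 14.2 kcal/mol; the barrier computed in the conductor-like model of toluene is 14.1 kcal/mol, so that 0.1 kcal/mol lies between the two, inside the margin; the barrier in the gas phase, left as it is, lies 1.4 kcal/mol from the value computed in the conductor-like model of toluene.

How often such an estimate holds was counted on some computed cases of the class; for further cases it may hold less often.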